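Let us put the reaction on the board and read it as drawn: `C[C@@H:1]1[C:5](=O)[CH:4]=[C:3]1c1c(F)c(F)c(F)c(F)c1F>>C/[CH:1]=[C:3](/c1c(F)c(F)c(F)c(F)c1F)[CH:4]=[C:5]=O`. The reactant is a four-membered ring that carries a ketone. Going round that ring, we meet C1 with its methyl group, the carbonyl carbon C5, then C4 with its hydrogen, and C3 with the aryl group. The bond that breaks is C5-C1, and the ring opens to a ketene. In the drawing, C3-C1 rises to a double bond, C4-C3 drops to a single bond and C5-C4 rises to a double bond. The pentafluorophenyl group sits on C3, and C3 is bonded to C1, one end of the breaking bond. Now we swap that group for 4-(methoxycarbonyl)phenyl and write the second reactant beside the first: `COC(=O)c1ccc(C2=CC(=O)[C@H]2C)cc1`. Nothing else on the board changes.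

What should that swap do? The forecaster reasoned that the 4-(methoxycarbonyl)phenyl ring would conjugate well with the enone and would lose part of that stabilisation at the transition state. It argued that the ortho fluorines would turn the pentafluorophenyl ring somewhat out of the enone plane and leave less conjugation to lose. It expected the pull of the fluorines to help carry the negative charge developing near C3 and C4. The forecaster concluded that both effects would give the pentafluorophenyl member the lower barrier. It guessed a size for the gap as well.

The level is ωB97M-V/def2-TZVP//B3LYP-D3(BJ)/def2-SVP in the gas phase and the energies are given in electronic energy, unless something else is named; a barrier is counted from the reactant at its lowest located minimum. The blind forecast that the pentafluorophenyl member would have the lower barrier does not hold: the barrier in electronic energy above the reactant at its lowest located minimum at ωB97M-V/def2-TZVP//B3LYP-D3(BJ)/def2-SVP in the gas phase for the pentafluorophenyl member, 33.7 kcal/mol, is higher than that for the 4-(methoxycarbonyl)phenyl member, 31.4 kcal/mol. As to the size of the gap, the blind forecast of 1.2 kcal/mol for the gap by which the pentafluorophenyl member would lie below the other, both barriers taken in electronic energy above the reactant at its lowest located minimum at ωB97M-V/def2-TZVP//B3LYP-D3(BJ)/def2-SVP in the gas phase, came out 3.5 kcal/mol too large. Going from one member to the other, the barrier in electronic energy above the reactant at its lowest located minimum at ωB97M-V/def2-TZVP//B3LYP-D3(BJ)/def2-SVP in the gas phase of the 4-(methoxycarbonyl)phenyl member lies 2.3 kcal/mol below that of the pentafluorophenyl member.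

Now we look at the two transition states side by side. Charges are IAO charges and bond orders are Wiberg bond orders in the IAO basis, at B3LYP-D3(BJ)/def2-SVP. We begin with the breaking bond C5-C1 and the two carbons at its ends: the two members are about the same in the share of its change in bond order that C5-C1 has made, the charge on C5 and the charge on C1, all at the transition state.

Where does each ring opening end? For the two ketenes on the board, the reaction energy in electronic energy between the separate, relaxed molecules of the two sides at ωB97M-V/def2-TZVP//B3LYP-D3(BJ)/def2-SVP in the gas phase for the pentafluorophenyl member, 1.3 kcal/mol, and that for the 4-(methoxycarbonyl)phenyl member, 1.4 kcal/mol, are about the same.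

Last, the two barriers once more: the barrier in electronic energy above the reactant at its lowest located minimum at B3LYP-D3(BJ)/def2-SVP in the gas phase for the pentafluorophenyl member, 30.7 kcal/mol, is higher than that for the 4-(methoxycarbonyl)phenyl member, 28.5 kcal/mol.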